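A: The forecaster saw two drawn structures, the list of bonds that change, and the question. The reactant is `C/[CH:5]=[C:3](/N)[NH:4][C:9](C)=O`, the product `[H]/N=C(\N)[C@H](C)C(C)=O`. No energy and no optimised geometry lay before it.

B: Then start where it started. What do the drawings say?

A: In the reactant the acetyl carbon C9 is bonded to N4. N4 is bonded to C3, which also bears a free amino group. C3 is doubly bonded to C5, and C5 carries a methyl group. In the product the acetyl group stands on C5.

B: The bonds, please, by label.

A: C9-C5 forms. N4-C9 breaks. N4-C3 rises to a double bond. C3-C5 drops to a single bond. The reacting atoms N4, C3, C5 and C9 make a ring of four atoms at the transition state.

B: How did the forecaster get from there to a barrier?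

A: The forecaster reasoned that the free amino group on C3 should push electrons toward C5. It thought that this push would help build the new carbon-carbon bond. Against that, the forecaster argued that a four-membered cyclic arrangement would be costly, and it reasoned that the conjugation of the acetyl group with N4 would have to be given up. The forecaster concluded that these two costs would set the height of the climb.

B: And the geometry?

A: The forecaster expected the forming bond to be still long at the saddle point. It reasoned that the lone pair on N4 would keep its grip on the carbonyl carbon, so the breaking bond should be stretched only moderately. With both bonds partly changed, the forecaster judged that the transition state would be central.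

B: Now the optimised structures. Take the forming bond.

A: In the product minimum the structure shows a C9-C5 distance of 1.54 Å at the product end of the path. The saddle point has a C9-C5 distance of 2.01 Å at the transition state. On that distance, the forecast of 2.10 Å for C9-C5 is 0.09 Å longer than the calculated value and counts as a hit.

B: And the bond to nitrogen?

A: The path starts with an N4-C9 distance of 1.39 Å at the reactant end of the path. Where the energy peaks, the calculation finds an N4-C9 distance of 1.57 Å at the transition state. The forecast of 1.85 Å for N4-C9 is 0.28 Å longer than the calculated value.

B: Lengths are one yardstick. How far have the bonds come in bond order?

A: A convention comes in here: charges are IAO charges and bond orders are Wiberg bond orders in the IAO basis, at B3LYP-D3(BJ)/def2-SVP. By that yardstick, C9-C5 has made 51% of its change in bond order at the transition state, and N4-C9 has made 35% of its change in bond order. The other two bonds of the ring appear as N4-C3 with a bond order of 1.44 and C3-C5 with a bond order of 1.12.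

B: Is there an average over the forming and breaking pair?

A: Yes: the two forming and breaking bonds have made 43% of their change in bond order on average. As to where the saddle point lies along the path, the blind forecast that the transition state would be central holds: this is a central transition state.

B: Do the charges on C5 and C9 tell anything?

A: C5 goes from a charge of -0.23 e on C5 at the reactant end of the path to a charge of -0.30 e on C5 at the transition state. For the carbonyl carbon the two values are a charge of 0.43 e on C9 at the reactant end of the path and a charge of 0.40 e on C9 at the transition state.

B: Then the energies. State the convention.

A: For the energies, what follows is electronic energy at ωB97M-V/def2-TZVP on geometries from B3LYP-D3(BJ)/def2-SVP in the gas phase wherever nothing else is named, with each barrier counted from the minimum at the reactant end of the path. Between the two minima the computation yields a 1.1 kcal/mol reaction energy in electronic energy between the minima at the two ends of the path at ωB97M-V/def2-TZVP//B3LYP-D3(BJ)/def2-SVP in the gas phase.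

B: How high is the climb, and does it depend on the functional?

A: One functional puts it at a 44.0 kcal/mol barrier in electronic energy above the minimum at the reactant end of the path at B3LYP-D3(BJ)/def2-SVP in the gas phase. A second returns a 46.2 kcal/mol barrier in electronic energy above the minimum at the reactant end of the path at M06-2X/def2-TZVP//B3LYP-D3(BJ)/def2-SVP in the gas phase. The third result is a 44.4 kcal/mol barrier in electronic energy above the minimum at the reactant end of the path at ωB97M-V/def2-TZVP//B3LYP-D3(BJ)/def2-SVP in the gas phase.

B: And the verdict there?

A: The blind forecast of 32.0 kcal/mol for the barrier in electronic energy above the minimum at the reactant end of the path at ωB97M-V/def2-TZVP//B3LYP-D3(BJ)/def2-SVP in the gas phase lies 12.4 kcal/mol under the calculated value.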